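Question: how high is the barrier of the step between the diene and the aldehyde below, and on what does that figure depend?

In `[CH2:7]=[CH:8][C:4](=[CH2:2])CC` an ethyl group sits on C4, an inner carbon of the diene, next to the methylene end C2, and the other methylene end, C7, stands on C8. In `CC(=O)OC[CH:1]=[O:6]` an acetoxymethyl group sits on the aldehyde carbon C1, which is double-bonded to O6. The step as drawn is `CC[C:4]([CH:8]=[CH2:7])=[CH2:2].CC(=O)OC[CH:1]=[O:6]>>CC[C:4]1=[CH:8][CH2:7][O:6][C@@H:1](COC(C)=O)[CH2:2]1`. The step drawn here, read from left to right, is a hetero-Diels-Alder reaction of a diene with a heterodienophile.

The new bonds are C2-C1 and C7-O6. C1-O6, C2-C4 and C8-C7 each drop to a single bond, and C4-C8 rises to a double bond. The product ring has six members, one of them oxygen.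

From the structures one would expect the aldehyde to be only mildly activated. The forecaster reasoned that the acetoxymethyl group would withdraw weakly through its saturated carbon. The ethyl group should help the diene slightly. The forecaster expected a barrier above that of comparable all-carbon partners, because the carbonyl would be a poorer two-electron partner and the forming carbon-oxygen bond would be weaker at the transition state. The forecaster judged that a strong carbon-oxygen double bond would give way to a carbon-oxygen single bond of moderate strength, so the step should release less than the all-carbon version. The trisubstituted ring alkene should help slightly.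

Now the numbers: unless something else is named, barriers are counted from the separated molecules and given in electronic energy, in the gas phase, at ωB97M-V/def2-TZVP//B3LYP-D3(BJ)/def2-SVP. The calculation gives a barrier of 22.2 kcal/mol in electronic energy above the separated molecules at ωB97M-V/def2-TZVP//B3LYP-D3(BJ)/def2-SVP in the gas phase. The blind forecast of 27.0 kcal/mol for the barrier in electronic energy above the separated molecules at ωB97M-V/def2-TZVP//B3LYP-D3(BJ)/def2-SVP in the gas phase lies 4.8 kcal/mol over the calculated value.

The kind of energy comes next. Zero-point energy brings a barrier of 24.1 kcal/mol in electronic energy with zero-point energy above the separated molecules at ωB97M-V/def2-TZVP//B3LYP-D3(BJ)/def2-SVP in the gas phase. Enthalpy brings a barrier of 23.4 kcal/mol in enthalpy above the separated molecules at ωB97M-V/def2-TZVP//B3LYP-D3(BJ)/def2-SVP in the gas phase. The harmonic treatment of free energy yields a barrier of 36.6 kcal/mol in free energy (harmonic, 1 atm) above the separated molecules at ωB97M-V/def2-TZVP//B3LYP-D3(BJ)/def2-SVP in the gas phase.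

The treatment of low modes after Grimme gives each vibration an entropy between that of a harmonic oscillator and that of a free rotor, closer to the rotor the softer the vibration, while zero-point energy and enthalpy stay harmonic. That treatment yields a barrier of 38.0 kcal/mol in free energy (low modes after Grimme, 1 atm) above the separated molecules at ωB97M-V/def2-TZVP//B3LYP-D3(BJ)/def2-SVP in the gas phase. The other standard state has a barrier of 34.7 kcal/mol in free energy (harmonic, 1 M) above the separated molecules at ωB97M-V/def2-TZVP//B3LYP-D3(BJ)/def2-SVP in the gas phase. With the Grimme treatment, that state has a barrier of 36.1 kcal/mol in free energy (low modes after Grimme, 1 M) above the separated molecules at ωB97M-V/def2-TZVP//B3LYP-D3(BJ)/def2-SVP in the gas phase.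

The second zero is the complex of the two partners, the minimum at the reactant end of the path. Counted from there, the path shows a barrier of 24.5 kcal/mol in electronic energy above the complex of the two partners at ωB97M-V/def2-TZVP//B3LYP-D3(BJ)/def2-SVP in the gas phase. The same zero carries a barrier of 28.0 kcal/mol in free energy (low modes after Grimme, 1 atm) above the complex of the two partners at ωB97M-V/def2-TZVP//B3LYP-D3(BJ)/def2-SVP in the gas phase.

The step leads to the product ring. The path ends with a reaction energy of -25.4 kcal/mol in electronic energy between the minima at the two ends of the path at ωB97M-V/def2-TZVP//B3LYP-D3(BJ)/def2-SVP in the gas phase. The geometry method gives a reaction energy of -24.4 kcal/mol in electronic energy between the minima at the two ends of the path at B3LYP-D3(BJ)/def2-SVP in the gas phase. The separated molecules give a reaction energy of -29.0 kcal/mol in electronic energy between the separate, relaxed molecules of the two sides at ωB97M-V/def2-TZVP//B3LYP-D3(BJ)/def2-SVP in the gas phase. The blind forecast of -22.0 kcal/mol for the reaction energy in electronic energy between the separate, relaxed molecules of the two sides at ωB97M-V/def2-TZVP//B3LYP-D3(BJ)/def2-SVP in the gas phase lies 7.0 kcal/mol over the calculated value.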